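Which bonds have to be made and broken in `C[Si:2](C)(C)[N:4](c1ccccc1F)[CH:8]=[O:9]>>C[Si:2](C)(C)[O:9]/[CH:8]=[N:4]/c1ccccc1F`, and how far does the barrier of this step move between two kinds of calculation?

Si2-O9 has to form and Si2-N4 has to break, and between those two changes N4-C8 and C8-O9 change their bond order. The step drawn here, read from left to right, is a 1,3-shift of a silyl group from nitrogen to oxygen.

Take the reactant atom by atom. Si2 carries three methyl groups, and its fourth bond goes to N4. N4 is a neutral nitrogen with three single bonds: one to Si2, one to C8 and one to a fluorophenyl ring. The fluorine of that ring stands on the carbon adjacent to the ring carbon bonded to N4. C8 is the carbon of a formyl group: it carries one hydrogen, a single bond to N4 and a double bond to O9. O9 is the end of that group, and C8 is its one neighbour. Neither side of the reaction as drawn carries a formal charge.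

The three methyl groups stay on Si2, the ring stays on N4 and the hydrogen stays on C8. The atoms that take part are therefore Si2, N4, C8 and O9.

In the product, Si2-O9 is the new bond, N4-C8 rises to a double bond and C8-O9 drops to a single bond. O9 now bears Si2 and C8, while N4 bears C8 and the ring.

On geometries from B3LYP-D3(BJ)/def2-SVP throughout: electronic energies in the gas phase, with barriers from the reactant at its lowest located minimum. This step's barrier is 21.2 kcal/mol at B3LYP-D3(BJ)/def2-SVP and 19.1 kcal/mol at ωB97M-V/def2-TZVP: it moves by -2.1 kcal/mol. That move has a median of -2.1 kcal/mol in its class (77 steps computed alike) and runs from -3.8 kcal/mol to -1.5 kcal/mol in eight of ten: this step lies inside that span. For a next step of this class computed alike: add the class's median to the barrier at B3LYP-D3(BJ)/def2-SVP and allow for 1.7 kcal/mol: so near the sum came to the barrier at ωB97M-V/def2-TZVP in eight of ten or more of these steps. Tried on this step: 19.1 kcal/mol expected, 19.1 kcal/mol found at ωB97M-V/def2-TZVP: off by 0.0 kcal/mol, inside the allowance.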